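`CC[CH:8]=[N+:2]=[N-:1].C[C:4](C)=[CH2:5]`

Notes for later, read off the drawing: an ethyl group and one hydrogen sit on C8, the carbon of the diazo group; N2 and N1 carry no substituent; two methyl groups sit on C4 of the alkene, and C5 at its other end is a methylene with two hydrogens: `CC[CH:8]=[N+:2]=[N-:1].C[C:4](C)=[CH2:5]>>CC[C@@H:8]1[N:2]=[N:1][C:4](C)(C)[CH2:5]1`.

The step drawn here, read from left to right, is a 1,3-dipolar cycloaddition of a diazo compound to an alkene.

The diazo compound `CC[CH:8]=[N+:2]=[N-:1]` is a three-carbon chain ending in the diazo group. C8 is double-bonded to N2 and N2 is double-bonded to N1, with a formal plus charge on N2 and a formal minus charge on N1, so the molecule as a whole is neutral. The alkene `[CH2:5]=[C:4](C)C` is a branched chain of four carbons, and C4 holds no hydrogen.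

Two bonds form, and each joins one molecule to the other. C8-C5 forms between the diazo carbon and the methylene end of the alkene. N1-C4 forms between the terminal nitrogen and the carbon with the two methyl groups. C8-N2 drops to a single bond. C5-C4 drops to a single bond as well. N2-N1 is drawn double on both sides of the arrow. No bond breaks outright, and no hydrogen changes place. At the transition state the reacting atoms C8, N2, N1, C4 and C5 form a ring of five atoms.

What is new in the product `CC[C@H:8]1[CH2:5][C:4](C)(C)[N:1]=[N:2]1` is a five-membered ring of three carbons and two nitrogens, with both formal charges gone. C8 now bears the ethyl group, one hydrogen, N2 and C5, and is drawn as a stereocentre of one configuration; C4 bears its two methyl groups, C5 and N1.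

B3LYP-D3(BJ)/def2-SVP, gas phase, for energies, geometries and harmonic frequencies alike; in this class two molecules meet at the saddle point, and both barriers count from the separated molecules.

Zero-point energy is what a molecule's vibrations keep at absolute zero; a barrier takes in its change from starting point to saddle point.

This reaction's barrier: 11.7 kcal/mol in electronic energy, 13.1 kcal/mol with zero-point energy; the correction is +1.4 kcal/mol.

641 reactions counted for the class: a median correction of +1.6 kcal/mol, four in five between +1.2 kcal/mol and +2.0 kcal/mol.

Among these reactions a correction of +1.6 kcal/mol brought the electronic barrier to the one with zero-point energy, within a margin of 0.4 kcal/mol, in at least four cases in five.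

11.7 kcal/mol plus 1.6 kcal/mol makes 13.3 kcal/mol; computed: 13.1 kcal/mol; the gap, 0.2 kcal/mol, lies inside the margin.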